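Question: how high is the barrier of the step below, and what does each level of theory applied to its structures give for it?

In `C[N-:5][N+:9]#[C:6]C(F)(F)F`, N5 carries a methyl group and a formal negative charge, N9 carries a formal positive charge, and C6, triply bonded to N9, carries a trifluoromethyl group. In `CCC/[CH:2]=[CH:1]\C`, the double bond C1-C2 has a methyl group on C1 and a propyl group on C2, and each of these two carbons also bears one hydrogen. The step as drawn is `C[N-:5][N+:9]#[C:6]C(F)(F)F.CCC/[CH:2]=[CH:1]\C>>CCC[C@@H:2]1[N:5](C)[N:9]=[C:6](C(F)(F)F)[C@@H:1]1C`. The step drawn here, read from left to right, is a 1,3-dipolar cycloaddition of a nitrile imine to an alkene.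

Two bonds form, C6-C1 and N5-C2. The product has a ring of five atoms made up of C1, C2, N5, N9 and C6. In it, C1-C2 drops to a single bond and C6-N9 is drawn as a double bond. At the saddle point the reacting atoms form a ring of five atoms. The saddle point and the minima on both sides were optimised at B3LYP-D3(BJ)/def2-SVP, and each other level is a single point on those structures.

How high is the saddle point above the separated molecules? What reaction energy goes with it, and what does each other level give for these two quantities?

Here the level is B3LYP-D3(BJ)/def2-SVP in the gas phase, energies are told in electronic energy and a barrier is measured from the separated molecules, save where something else is named. The calculation finds a barrier of 2.4 kcal/mol at B3LYP-D3(BJ)/def2-SVP in the gas phase, in electronic energy, above the separated molecules. For the step as a whole it has a reaction energy of -70.7 kcal/mol at B3LYP-D3(BJ)/def2-SVP in the gas phase, in electronic energy, between the separate, relaxed molecules of the two sides.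

The next level carries the same basis set as the optimisation. This single point yields a barrier of 9.9 kcal/mol at B3LYP/def2-SVP//B3LYP-D3(BJ)/def2-SVP in the gas phase, in electronic energy, above the separated molecules. For the two sides of the step, the same single points yield a reaction energy of -62.2 kcal/mol at B3LYP/def2-SVP//B3LYP-D3(BJ)/def2-SVP in the gas phase, in electronic energy, between the separate, relaxed molecules of the two sides. In electronic energy in the gas phase, the change from B3LYP-D3(BJ)/def2-SVP to B3LYP/def2-SVP//B3LYP-D3(BJ)/def2-SVP raises the barrier, counted from the separated molecules, by 7.5 kcal/mol.

The last level differs from the optimisation level in both functional and basis set. Its single point on the saddle point gives a barrier of 7.6 kcal/mol at ωB97M-V/def2-TZVP//B3LYP-D3(BJ)/def2-SVP in the gas phase, in electronic energy, above the separated molecules. Its single points on the minima give a reaction energy of -75.6 kcal/mol at ωB97M-V/def2-TZVP//B3LYP-D3(BJ)/def2-SVP in the gas phase, in electronic energy, between the separate, relaxed molecules of the two sides. In electronic energy in the gas phase, the change from B3LYP-D3(BJ)/def2-SVP to ωB97M-V/def2-TZVP//B3LYP-D3(BJ)/def2-SVP raises the barrier, counted from the separated molecules, by 5.2 kcal/mol.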